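`[CH:8]#[N+:9][CH2-:5].COC[C:3]#[N:2]>>COC[C:3]1=[N:2][CH2:5][N:9]=[CH:8]1`

`Fc1ccc([C:8]#[N+:9][CH2-:5])cc1.COC[C:3]#[N:2]>>COC[C:3]1=[N:2][CH2:5][N:9]=[C:8]1c1ccc(F)cc1`

Taken from left to right as drawn, the one reaction is a 1,3-dipolar cycloaddition of a nitrile ylide to a cyano group and so is the other.

Same in both reactions: the nitrile partner, with its cyano group C3 and N2 and a methoxymethyl chain on C3, and the ylide core, where C8 is triple-bonded to N9 and N9 is bonded to the methylene end C5. Left-hand side of the hydrogen member: that nitrile plus the ylide with a hydrogen on C8. Left-hand side of the 4-fluorophenyl member: the nitrile plus the ylide with a 4-fluorophenyl ring on C8. So two separate molecules each time, and the ylide has a positive formal charge on N9 and a negative one on C5. Each right-hand side is one molecule, a five-membered ring running C3, N2, C5, N9, C8, with no formal charges.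

New on the right, for both members: C8-C3 forms and C5-N2 forms, which ties the two ends of the ylide to the two atoms of the cyano group. No atom pair loses its connection altogether. What is gone is multiple bonding: the triple bond C3-N2 is a double bond on the right-hand side, and the carbon-nitrogen triple bond of the ylide is a double bond in the ring.

The one group that changes is the substituent on C8: hydrogen in one member, 4-fluorophenyl in the other. It sits directly on an atom whose bonds change, on both sides: on the left on the triple-bonded ylide carbon, on the right on the ring carbon double-bonded to N9 and joined to C3.

Both reaction energies are defined alike: the difference between the separate, relaxed molecules of the two sides, with the left-hand side subtracted; lower means further towards the negative; at 1.0 kcal/mol or less apart, two reaction energies are too close to call; only the medium changes; the reaction energies stay electronic and at B3LYP-D3(BJ)/def2-SVP; the four numbers rest on the structures optimised in the gas phase.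

In the gas phase, -62.7 kcal/mol is computed as the reaction energy of the hydrogen member, -64.4 kcal/mol as that of the 4-fluorophenyl member: the 4-fluorophenyl member is lower in reaction energy by 1.7 kcal/mol.

In a conductor-like polarizable continuum model of toluene the reaction energy of the hydrogen member is -61.4 kcal/mol and that of the 4-fluorophenyl member -62.7 kcal/mol: the 4-fluorophenyl member is lower in reaction energy by 1.3 kcal/mol.

The difference, the 4-fluorophenyl member's reaction energy less the hydrogen member's, is itself a reaction energy: that of a formal exchange, the 4-fluorophenyl member's reaction run forwards and the hydrogen member's run backwards.

On going from the gas phase to the conductor-like model of toluene the reaction energy of the hydrogen member shifts by +1.3 kcal/mol, the one of the 4-fluorophenyl member by +1.7 kcal/mol; that takes the difference from -1.7 kcal/mol to -1.3 kcal/mol: a change of 0.4 kcal/mol.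

The count for this class covers 38 pairs built from 30 reactions: this change of medium shifts a reaction energy by 1.2 kcal/mol and the difference within a pair by 0.2 kcal/mol, median sizes; in eight pairs out of ten the difference changes by at most 1.0 kcal/mol; a lower member is named in the gas phase in 27 pairs; in the conductor-like model of toluene that member stays lower in 24, gives way in none, and the call is too close in 3; this pair is part of that count.

For one more pair from the class, carry the difference in the gas phase over unchanged; eight times out of ten the difference in the conductor-like model of toluene lies within 1.0 kcal/mol of that; in 24 of the 27 ranked pairs the lower member stays the same; single reaction energies are shifted at least twice as much, 1.2 kcal/mol against 0.2 kcal/mol in the median; whether the continuum model is right in itself, these counts do not say.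

Held against that rule, this pair's difference changes by 0.4 kcal/mol, within the rule's 1.0 kcal/mol; in the gas phase as in the conductor-like model of toluene, the lower reaction energy belongs to the 4-fluorophenyl member.

How often such an estimate holds was counted on some computed cases of the class; for further cases it may hold less often.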